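What actually happens when this sulfide rearranges, and how high is the way across?

Let us begin with the drawing, `C1CCC([C:6]#[C:8][CH2:3][S:1][CH:4]=[CH2:2])C1>>C1CCC([C:6]([CH2:2][CH:4]=[S:1])=[C:8]=[CH2:3])C1`. S1 carries a vinyl group, made of C4 and its terminal carbon C2, and on its other side the methylene carbon C3. C3 is joined to the alkyne carbon C8, and the other alkyne carbon, C6, carries the cyclopentyl ring. The step drawn here, read from left to right, is a propargyl Claisen-type [3,3]-sigmatropic rearrangement to an allene.

Compare the two sides of the drawing and you can read off the changes. C2-C6 forms and S1-C3 breaks. C4-S1 rises to a double bond, which makes C4 a thioaldehyde carbon. C2-C4 drops to a single bond, C6-C8 drops from a triple to a double bond, and C3-C8 rises to a double bond, which leaves C3 as the methylene end of an allene centred on C8. Count around S1, C4, C2, C6, C8 and C3: the reacting atoms form a ring of six atoms at the transition state.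

Now think as someone would who has only these structures. One would expect a single transition state with no intermediate. The forecaster reasoned that the bond from large, polarizable sulfur to C3 would be weak and cheap to break. S1-C3 should then change before C2-C6. The forecaster thought that the cyclopentyl group on C6 would offer no conjugative help and would raise the barrier. The forecaster argued that turning an alkyne into an allene would cost energy. The weak carbon-sulfur double bond of the thioaldehyde should also keep the step from running strongly downhill, and that should keep the transition state from being early. The transition state was expected to stand roughly midway. The forecaster assumed that the barrier would sit in the usual range for six-atom shifts of this kind.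

Now let us turn to the calculation. Here the level is B3LYP-D3(BJ)/def2-SVP in the gas phase, energies are told in electronic energy and a barrier is measured from the minimum at the reactant end of the path, save where something else is named. By bond order is meant the Wiberg bond order in the IAO basis, by charge the IAO charge.

Keep your eye on C2-C6 and S1-C3. 3% of the way along the stretch of the path in which the bonds change, the electronic energy at B3LYP-D3(BJ)/def2-SVP in the gas phase lies 9.1 kcal/mol above the minimum at the reactant end of the path; C2-C6 measures 2.78 Å (bond order 0.03), S1-C3 measures 1.91 Å (0.88).

Where does the transition state lie? The transition state lies at 48% of the stretch of the path in which the bonds change.

And how far have the two bonds moved at that point? The blind forecast that the transition state would be central holds: at the transition state the two forming and breaking bonds stand, on average, at 46% of their change in bond order; under 40% counts as early and over 60% as late, so it is central; the per cent of the stretch measures something else, the place on the way.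

Do the two bonds change together or one after the other? C2-C6 has made half of its change by 52% of the stretch of the path in which the bonds change, and S1-C3 has made half of its change by 47% of that stretch. The blind forecast that S1-C3 would change before C2-C6 along the path stays open: the calculation does not settle it.

How many stages does the path run in? The forecast that the path would run in one stage holds: the path runs in one stage.

How high is the pass? The calculation finds a barrier that comes to 28.1 kcal/mol above the minimum at the reactant end of the path, in electronic energy at ωB97M-V/def2-TZVP//B3LYP-D3(BJ)/def2-SVP in the gas phase. Beside it stands a barrier that comes to 22.0 kcal/mol above the minimum at the reactant end of the path, in electronic energy at B3LYP-D3(BJ)/def2-SVP in the gas phase. The blind forecast of 29.0 kcal/mol for the barrier in electronic energy above the minimum at the reactant end of the path at B3LYP-D3(BJ)/def2-SVP in the gas phase was 7.0 kcal/mol too high.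

Now look again at C2-C6 and S1-C3. 100% of the way along the stretch of the path in which the bonds change, the electronic energy at B3LYP-D3(BJ)/def2-SVP in the gas phase lies 1.3 kcal/mol above the minimum at the reactant end of the path; C2-C6 measures 1.56 Å (bond order 0.91), S1-C3 measures 2.98 Å (0.04). From the point at 100% of that stretch the energy has 6.6 kcal/mol yet to fall to the minimum at the product end of the path. The step has a -5.3 kcal/mol reaction energy between the minima at the two ends of the path, in electronic energy at B3LYP-D3(BJ)/def2-SVP in the gas phase.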